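The bonds to be made and broken stand in the labelled reaction `[N-:5]=[N+:7]=[O:4].COC(=O)[C:8](NC(C)=O)=[CH2:2]>>COC(=O)[C@:8]1(NC(C)=O)[N:5]=[N:7][O:4][CH2:2]1`. As drawn, from left to right, this step is a 1,3-dipolar cycloaddition of nitrous oxide to an alkene. Two bonds have to be made, O4-C2 and N5-C8. The nitrous oxide molecule `[N-:5]=[N+:7]=[O:4]` is an open chain of three atoms, N5, N7 and O4, joined by two double bonds as drawn. N5 carries the formal negative charge, N7 carries the formal positive charge, and O4 is formally neutral. The alkene `COC(=O)[C:8](NC(C)=O)=[CH2:2]` has its carbon-carbon double bond between C2 and C8. C2 is a methylene end with two hydrogens. C8 bears two groups: an acetamido group, attached through its nitrogen, which keeps its hydrogen, and a methyl ester group, attached through its carbonyl carbon. The two ends of the three-atom chain meet the two ends of the double bond: O4 pairs with the methylene carbon C2, and N5 pairs with the substituted carbon C8. In the same step, O4-N7 drops to a single bond and C2-C8 drops to a single bond. The atoms of each of these pairs stay bonded. N5-N7 is drawn as a double bond on both sides of the arrow. The product `COC(=O)[C@:8]1(NC(C)=O)[N:5]=[N:7][O:4][CH2:2]1` is an uncharged five-membered ring of C8, N5, N7, O4 and C2, in which C2 is a ring methylene bound to O4, and C8 is a saturated ring carbon that bears N5 alongside the acetamido and ester groups, drawn in a single configuration. On geometries from B3LYP-D3(BJ)/def2-SVP throughout: electronic energies in the gas phase, with barriers from the separated molecules. 26.3 kcal/mol at B3LYP-D3(BJ)/def2-SVP, 30.8 kcal/mol at ωB97M-V/def2-TZVP: this step's barrier moves by +4.5 kcal/mol between the two. The 75 steps of its class computed alike show +4.9 kcal/mol in the median for that change, eight of ten between +3.8 kcal/mol and +5.8 kcal/mol: this step lies inside that span. For a next step of this class computed alike: add the class's median to the barrier at B3LYP-D3(BJ)/def2-SVP and allow for 1.1 kcal/mol: so near the sum came to the barrier at ωB97M-V/def2-TZVP in eight of ten or more of these steps. For this step the sum is 31.2 kcal/mol and the barrier at ωB97M-V/def2-TZVP 30.8 kcal/mol: 0.4 kcal/mol apart, within the allowance.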